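In `C[Si](C)(C)O[C:4]1=[CH:5][C:9](=O)[C@H:2]1Cl>>C[Si](C)(C)O/[C:4]([CH:5]=[C:9]=O)=[CH:2]/Cl`, a chlorine and a hydrogen sit on C2, a siloxy group sits on C4, C5 carries one hydrogen, and C9 is a carbonyl carbon. The reactant ring has four members.

Which bonds change? C9-C2 breaks, C9-C5 rises to a double bond, C4-C2 rises to a double bond, and C5-C4 drops to a single bond. As drawn, from left to right, this step is an electrocyclic ring opening of a cyclobutenone to a vinylketene.

What should the two substituents do? From the structures the forecaster expected both to help. The forecaster mistakenly reasoned that the chlorine on C2 would turn outward during opening and stabilise the transition state with its lone pairs, though the drawn product, with chlorine cis to C5, requires an inward turn. It also expected the chlorine to weaken the breaking bond by inductive pull. It wrongly supposed that the siloxy group on C4 would feed electron density along the conjugated chain toward the ketene end, whereas in the open form that group donates to C2 and is only cross-conjugated with the ketene. On that premise it expected the donation to lower the energy of the open form, though siloxy donation probably stabilises the closed ring more. These effects were expected to bring the barrier below that of a bare cyclobutenone.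

And the balance of the two sides? The forecaster reasoned that the gain from opening the ring would nearly cancel the cost of trading a carbon-carbon single bond for the weaker pi bond of a ketene. It expected the open product to sit above the reactant.

How high is the climb? What follows is electronic energy at ωB97M-V/def2-TZVP on geometries from B3LYP-D3(BJ)/def2-SVP in the gas phase wherever nothing else is named, with each barrier counted from the reactant at its lowest located minimum. The calculation puts the step at a barrier in electronic energy above the reactant at its lowest located minimum at ωB97M-V/def2-TZVP//B3LYP-D3(BJ)/def2-SVP in the gas phase that comes to 33.9 kcal/mol. The blind forecast of 23.0 kcal/mol for the barrier in electronic energy above the reactant at its lowest located minimum at ωB97M-V/def2-TZVP//B3LYP-D3(BJ)/def2-SVP in the gas phase came out 10.9 kcal/mol too low.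

From where else can the count begin? The minimum at the reactant end of the path is a starting point of its own, and from it the saddle point stands at a barrier in electronic energy above the minimum at the reactant end of the path at ωB97M-V/def2-TZVP//B3LYP-D3(BJ)/def2-SVP in the gas phase that comes to 33.3 kcal/mol.

What do other levels say of the same saddle point? The barrier in electronic energy above the reactant at its lowest located minimum in the gas phase, always with the saddle point and the minima on both sides as optimised at B3LYP-D3(BJ)/def2-SVP, comes to 32.9 kcal/mol at B3LYP-D3(BJ)/def2-SVP, 31.3 kcal/mol at B3LYP/6-31G(d), 31.6 kcal/mol at B3LYP-D3(BJ)/6-31G(d), 34.2 kcal/mol at M06-2X/6-311+G(d,p) and 33.9 kcal/mol at ωB97M-V/def2-TZVP.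

How far do three of these levels stand from the geometry's own? To begin with, set against B3LYP-D3(BJ)/def2-SVP, B3LYP/6-31G(d)//B3LYP-D3(BJ)/def2-SVP lowers the barrier, counted from the reactant at its lowest located minimum, by 1.6 kcal/mol, both in electronic energy in the gas phase. Next, set against B3LYP-D3(BJ)/def2-SVP, B3LYP-D3(BJ)/6-31G(d)//B3LYP-D3(BJ)/def2-SVP lowers the barrier, counted from the reactant at its lowest located minimum, by 1.3 kcal/mol, both in electronic energy in the gas phase. Finally, set against B3LYP-D3(BJ)/def2-SVP, M06-2X/6-311+G(d,p)//B3LYP-D3(BJ)/def2-SVP raises the barrier, counted from the reactant at its lowest located minimum, by 1.3 kcal/mol, both in electronic energy in the gas phase.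

Where does the step lead? The path ends with a reaction energy in electronic energy between the minima at the two ends of the path at ωB97M-V/def2-TZVP//B3LYP-D3(BJ)/def2-SVP in the gas phase that comes to 4.9 kcal/mol. The geometry's own level has a reaction energy in electronic energy between the minima at the two ends of the path at B3LYP-D3(BJ)/def2-SVP in the gas phase that comes to 2.2 kcal/mol. The two sides show a reaction energy in electronic energy between the separate, relaxed molecules of the two sides at ωB97M-V/def2-TZVP//B3LYP-D3(BJ)/def2-SVP in the gas phase that comes to 5.5 kcal/mol. The blind forecast of 2.0 kcal/mol for the reaction energy in electronic energy between the separate, relaxed molecules of the two sides at ωB97M-V/def2-TZVP//B3LYP-D3(BJ)/def2-SVP in the gas phase came out 3.5 kcal/mol too low.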